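How far does the barrier of this step move between two kinds of calculation, what does its class show, and what should I allow for on a next step of that class: `C[S@@:5](=[O:2])[C:8](C)(CC(F)F)[CH3:9]>>C[S:5][OH:2].C[C:8](CC(F)F)=[CH2:9]`?

Start with the bonds: H9-O2 has to form, and H9-C9 and C8-S5 have to break. The step drawn here, read from left to right, is a sulfoxide syn elimination.

The reactant is a single molecule, and its sulfur, S5, is a stereocentre as drawn. S5 bears O2 through a double bond, a methyl group, and C8. C8 carries no hydrogen: it bears S5, C9, a second methyl group and a two-carbon chain. The methylene carbon of that chain stands on C8, and the end carbon bears two fluorines and one hydrogen. C9 is a methyl carbon, and H9 is one of its three hydrogens.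

Two molecules come out of the one. In the sulfur product, O2 now bears the former H9, and the sulfur-oxygen bond is drawn single. In the alkene, C9-C8 rises to a double bond, and C9 is a methylene end.

On geometries from B3LYP-D3(BJ)/def2-SVP throughout: electronic energies in the gas phase, with barriers from the reactant at its lowest located minimum. +1.3 kcal/mol: by so much this step's barrier moves from B3LYP/def2-SVP, 21.3 kcal/mol, to B3LYP-D3(BJ)/def2-SVP, 22.6 kcal/mol. Eight of ten of the 121 steps of its class computed alike show a move between +0.1 kcal/mol and +2.1 kcal/mol, with a median of +1.0 kcal/mol: this step lies inside that span. A median move of +1.0 kcal/mol is less than the scatter around it: the allowance counts for more than the median; take the barrier at B3LYP/def2-SVP of a next step computed alike and add the median of its class; the barrier at B3LYP-D3(BJ)/def2-SVP should lie within 1.1 kcal/mol of that: in the class itself that held for eight of ten or more of the steps. With no median added, this step's two barriers, 21.3 kcal/mol and 22.6 kcal/mol, are 1.3 kcal/mol apart; the median puts the sum at 22.3 kcal/mol, a distance of 0.3 kcal/mol: within the allowance. None of the 121 steps counted is this step. On the same geometries the more reliable ωB97M-V/def2-TZVP gives this step a barrier of 34.1 kcal/mol.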